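Let us put the step on the board: `c12nccc([C@@H](O)[C@H]3N4CC[C@H]([C@H](C4)CC)C3)c1cc([cH:7][cH:3]2)OC1CCC1.[CH3:9]>>C1CN2[C@H]([C@H](O)c3c4C=C([C@H:7]([CH3:9])[CH:3]c4ncc3)OC3CCC3)C[C@H]1[C@@H](CC)C2`. We look at C7 and see one hydrogen on it, with the ring carbon that carries the cyclobutyloxy group right beside it. C3 also bears one hydrogen, and its other neighbour is the ring-fusion carbon bonded to the ring nitrogen. The side chain with its alcohol and bicyclic amine stands on the other ring, the one that holds the nitrogen. C9 is the carbon of the methyl radical, with its three hydrogens.

As drawn, the step is an attack of a small carbon radical at a ring carbon of a six-membered aromatic ring. One bond forms, C7-C9, and we see none that breaks. In the product, C7 holds both its hydrogen and the methyl group, C3-C7 becomes single, and C3 is drawn as a radical centre.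

So we have open questions. How far apart are C7 and C9 in the transition state, and how long is the ring bond there? How large is the barrier, and what is the energy of the product side?

We write the geometry up first: the calculation finds C7-C9 at 2.20 Å in the transition state, alongside C3-C7 at 1.39 Å at the saddle. For comparison, the ring bond shows C3-C7 of length 1.36 Å at the path's start. Across the board from these we note C7-C9 at 1.54 Å at the product end and C3-C7 at 1.49 Å at the product end.

Now the energies: counting starts at the separate molecules, in gas-phase electronic energy. A neural network potential named OrbMol v2 produced coordinates and energies. For the climb, the calculation arrives at a 6.8 kcal/mol barrier. On the board beside it we put a reaction energy of -21.1 kcal/mol between the isolated, relaxed molecules of the two sides. The path was followed from one starting conformer. The potential stands in for ωB97M-V in def2-TZVPD. The energy of the separated reactants was raised by four tenths of a kcal/mol, a correction fitted to DFT on steps of this kind.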